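`[CH2:8]=[S+:3][O-:2].C/[CH:9]=[CH:4]\c1cccc(C#N)c1>>C[C@H:9]1[O:2][S:3][CH2:8][C@H:4]1c1cccc(C#N)c1`

`[CH2:8]=[S+:3][O-:2].C/[CH:9]=[CH:4]\CO>>C[C@H:9]1[O:2][S:3][CH2:8][C@H:4]1CO`

The pair shown is made of two reactions of a single class: each time, from left to right as drawn, a 1,3-dipolar cycloaddition of a sulfine (a thiocarbonyl oxide) to an alkene.

The two reactions differ at a single position: C4 bears a 3-cyanophenyl group in the 3-cyanophenyl member and a hydroxymethyl group in the hydroxymethyl member. On the left-hand side of each member stand two separate molecules. One is the sulfine, in which C8 is doubly bonded to S3, S3 carries O2, and S3 and O2 bear formal charges of opposite sign. The other is an alkene with a double bond between C4 and C9, and C9 bears a methyl group. On the right-hand side of each member stands one molecule, a five-membered ring running through O2, S3, C8, C4 and C9. That ring has two bonds absent from the left-hand side: C8-C4 and O2-C9 form. C8-S3 drops to a single bond, C4-C9 drops to a single bond, and the formal charges are gone. The changed group stands directly on C4, an atom whose bonds change: on an alkene carbon on the left-hand side and on a ring carbon on the right-hand side. In the 3-cyanophenyl member the atom bonded to C4 is a carbon of the benzene ring, and the cyano group stands further off on that ring. In the hydroxymethyl member the atom bonded to C4 is a methylene carbon, which carries the hydroxyl oxygen.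

Lower means further towards the negative; at 1.0 kcal/mol or less apart, two reaction energies are too close to call; reactants and products keep the structures optimised at B3LYP-D3(BJ)/def2-SVP, at whichever level their energy is computed; a reaction energy is, for both members, the difference between the separate, relaxed molecules of the two sides, left-hand side subtracted from right-hand side; only the level changes; the reaction energies stay electronic and in the gas phase.

The 3-cyanophenyl member has a reaction energy of -46.6 kcal/mol at B3LYP-D3(BJ)/def2-SVP, the hydroxymethyl member one of -47.6 kcal/mol; with a difference of 1.0 kcal/mol no lower member is named.

At ωB97M-V/def2-TZVP the 3-cyanophenyl member shows a reaction energy of -38.2 kcal/mol, the hydroxymethyl member one of -39.5 kcal/mol; the hydroxymethyl member's reaction energy is the lower of the two, by 1.3 kcal/mol.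

On paper, the hydroxymethyl member's reaction forwards and the 3-cyanophenyl member's backwards add up to an exchange, whose energy is the hydroxymethyl member's reaction energy less the 3-cyanophenyl member's.

The 3-cyanophenyl member's reaction energy shifts by +8.4 kcal/mol between B3LYP-D3(BJ)/def2-SVP and ωB97M-V/def2-TZVP; the hydroxymethyl member's shifts by +8.1 kcal/mol; with its sign, the difference is -1.0 kcal/mol before and -1.3 kcal/mol after the change, 0.3 kcal/mol apart.

For this class the count runs over 495 pairs, which draw on 378 reactions: the median shift of a reaction energy is 8.2 kcal/mol in size, the median change of a difference 0.8 kcal/mol; eight in ten differences change by 1.7 kcal/mol or less; a lower member can be named at B3LYP-D3(BJ)/def2-SVP in 384 pairs: at ωB97M-V/def2-TZVP the same member is lower in 328, the other in 3, and the call is too close in 53; this pair was itself counted for the class.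

For a pair of the class that was not counted, take the difference as it stands at B3LYP-D3(BJ)/def2-SVP and use that value at ωB97M-V/def2-TZVP: eight pairs out of ten stay within 1.7 kcal/mol; the ranking is kept in 328 of 384 ranked pairs; single reaction energies are shifted at least twice as much, 8.2 kcal/mol against 0.8 kcal/mol in the median; the counts compare one setting with the other and give no verdict on either level.

This pair's own difference changes by 0.3 kcal/mol between the two settings, within the rule's 1.7 kcal/mol; the call is too close at B3LYP-D3(BJ)/def2-SVP; at ωB97M-V/def2-TZVP the lower reaction energy belongs to the hydroxymethyl member.

How often such an estimate holds was counted on some computed cases of the class; for further cases it may hold less often.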